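The groups at the reacting atoms can be read off the reaction as drawn, `CC(=O)N(C)C[CH2:5][C:3](=O)[N:1]=[N+:8]=[N-:9]>>CC(=O)N(C)C[CH2:5][N:1]=[C:3]=O.[N:8]#[N:9]`. The step drawn here, read from left to right, is a Curtius rearrangement. The reactant `CC(=O)N(C)C[CH2:5][C:3](=O)[N:1]=[N+:8]=[N-:9]` is an acyl azide. C3 is its carbonyl carbon, and it bears the carbonyl oxygen, the methylene carbon C5 and the azide nitrogen N1. The azide is a chain of three nitrogen atoms, N1, N8 and N9, joined by drawn double bonds, with a formal positive charge on N8 and a formal negative charge on N9. C5 carries two hydrogens and is bonded, besides C3, to a second methylene group. That methylene group leads to a tertiary amide nitrogen, which also bears a methyl group and an acetyl group. None of the bonds of this amide end stands among those that change. Two bonds break in the step: C5-C3 and N1-N8. One new bond forms, C5-N1. C3-N1, drawn single in the reactant, rises to a double bond, and N8-N9 rises to a triple bond. The organic product `CC(=O)N(C)C[CH2:5][N:1]=[C:3]=O` is an isocyanate: N1 now bears C5 and a double bond to C3, while C3 bears double bonds to N1 and to its oxygen and no carbon substituent. N8 and N9 leave as neutral dinitrogen, `N#N`, and the formal charges of the azide are gone. Both barriers are electronic energies in the gas phase, counted from the reactant at its lowest located minimum, on geometries from B3LYP-D3(BJ)/def2-SVP. This step's barrier is 36.5 kcal/mol at B3LYP-D3(BJ)/def2-SVP and 31.2 kcal/mol at B3LYP-D3(BJ)/def2-TZVP: it moves by -5.3 kcal/mol. In its class, 203 steps computed alike, the same change comes to -5.7 kcal/mol in the median and to between -6.8 kcal/mol and -5.2 kcal/mol in eight of ten: this step lies inside that span. For a next step of this class computed alike: add the class's median to the barrier at B3LYP-D3(BJ)/def2-SVP and allow for 1.1 kcal/mol: so near the sum came to the barrier at B3LYP-D3(BJ)/def2-TZVP in eight of ten or more of these steps. This step's own sum, 30.8 kcal/mol, misses its barrier at B3LYP-D3(BJ)/def2-TZVP by 0.4 kcal/mol: within the allowance.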